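How high is the barrier of this step, and what should I allow for on a next step of its class?

Let us start with the structures and with what sits on the reacting atoms: `Fc1ccccc1[C:5]#[N+:1][S-:7].[CH2:6]=[CH2:3]>>Fc1ccccc1[C:5]1=[N:1][S:7][CH2:3][CH2:6]1`. As drawn, from left to right, this step is a 1,3-dipolar cycloaddition of a nitrile sulfide to an alkene.

On the left stands the nitrile sulfide, `Fc1ccccc1[C:5]#[N+:1][S-:7]`. Its three reacting atoms form a chain that runs C5, N1, S7. C5 carries a benzene ring, and that ring has a fluorine in the ortho position, on the carbon next to the one joined to C5. N1 lies between C5 and S7, bears a formal positive charge and carries no further group. S7 stands at the end of the chain, bears a formal negative charge and has N1 as its one neighbour. The bond between C5 and N1 is drawn as a triple bond.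

The partner, `[CH2:6]=[CH2:3]`, is ethylene: two methylene ends, C3 and C6, joined by a double bond, with hydrogens as their one kind of substituent. The two ends are alike as drawn, and the labels tell them apart: C6 meets C5, and C3 meets S7.

Two bonds form, C5-C6 and S7-C3. C6-C3 drops to a single bond, and C5-N1 is drawn as a double bond on the right. What is new in the product is a five-membered ring of three carbons, one nitrogen and one sulfur, and the formal charges are gone. S7 now bears N1 and C3, C5 now bears C6, and the fluorinated benzene ring stays on C5, outside the new ring.

Barriers from the separated molecules, in electronic energy, in the gas phase, on geometries optimised at B3LYP-D3(BJ)/def2-SVP. The barrier of this step: 4.2 kcal/mol at B3LYP-D3(BJ)/def2-SVP; 8.1 kcal/mol at ωB97M-V/def2-TZVP; the move, +3.9 kcal/mol. In its class, 453 steps computed alike, the same change comes to +5.1 kcal/mol in the median and to between +4.1 kcal/mol and +6.2 kcal/mol in eight of ten: this step lies under the lower end of that span. In eight of ten or more of these steps the class's median, added to the barrier at B3LYP-D3(BJ)/def2-SVP, gave the barrier at ωB97M-V/def2-TZVP to within 1.1 kcal/mol: on a next step of the class computed alike allow for that much. For this step the sum is 9.3 kcal/mol and the barrier at ωB97M-V/def2-TZVP 8.1 kcal/mol: 1.2 kcal/mol apart, outside the allowance.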